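Notes on this step, for later. The forecaster saw the structures, the bonds that change, the level and the medium, and it saw no number of the calculation: no energy, no length, no bond order, no charge. Start where it started, with the drawing: `c1ccc(O[C:7]([CH:5]=[C:8]=[O:4])=[O:6])cc1.FC(F)C[CH:10]=[O:9]>>FC(F)C[C@@H:10]1[O:6][C:7](Oc2ccccc2)=[CH:5][C:8](=[O:4])[O:9]1`. The step drawn here, read from left to right, is a [4+2] cycloaddition of an alpha-oxoketene with a carbonyl compound to a 1,3-dioxin-4-one. Partner A is `[O:4]=[C:8]=[CH:5][C:7](=[O:6])Oc1ccccc1`, which bears O4, C5, O6, C7 and C8, and partner B is `[O:9]=[CH:10]CC(F)F`, which bears O9 and C10.

Reading the drawing atom by atom: in partner A, C7 carries the phenoxy group and the carbonyl oxygen O6. C7 is joined through the methine carbon C5 to the ketene carbon C8, and C8 ends in O4. In partner B the aldehyde carbon C10 carries O9, a hydrogen and a difluoroethyl chain. Two bonds form, O6-C10 and C8-O9, and each joins an oxygen of one partner to a carbon of the other. In the drawn product C7-C5 rises to a double bond, while O6-C7, C5-C8 and C10-O9 each drop to a single bond. The product holds a six-membered ring with two oxygens in it.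

From this the forecaster reasoned that C8 should be the most electrophilic site of the system. It thought the cumulated oxygen and the conjugated ester carbonyl would both work toward that. It reasoned that O9 should attack that carbon readily, and it expected C8-O9 to be substantially formed at the transition state. The forecaster judged O6 a weak nucleophile, and it expected O6-C10 to stay long and barely begun at that point. The forecaster assumed that the difluoroethyl chain would make C10 somewhat more electrophilic, but it still expected that contact to be the long one. It guessed a length for each forming contact on these lines. The forecaster reasoned that the ketene would be high in energy, and it expected the closure to build a stabilised conjugated ester. It guessed a figure for the climb from the complex of the two partners. The forecaster concluded that an easy and strongly exothermic closure should give an early transition state, one that would resemble the reactants.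

Geometry comes next. The optimised transition state has O6-C10 at 2.12 Å at the transition state. The forecast of 2.30 Å for O6-C10 was 0.18 Å too long. For the other forming bond the structure shows C8-O9 at 1.91 Å. The forecast of 1.75 Å for C8-O9 was 0.16 Å too short. The path finishes with O6-C10 at 1.44 Å at the product end of the path and C8-O9 at 1.40 Å.

A definition for what comes now: bond orders are Wiberg bond orders in the IAO basis and charges are IAO charges, at B3LYP-D3(BJ)/def2-SVP. The transition state carries an O6-C10 bond order of 0.19 at the transition state and a C8-O9 bond order of 0.33. O6-C10 stands at 20% of its change in bond order, and C8-O9 stands at 35% of its change in bond order. The two forming bonds have made 27% of their change in bond order on average. The blind forecast that the transition state would be early holds: this is an early transition state. The path has a single stage.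

The bonds that are already there belong in these notes too. Partner A's own framework stands at a C7-C5 bond order of 1.20 at the transition state, an O6-C7 bond order of 1.54 and a C5-C8 bond order of 1.43. Out at the ketene end there is an O4-C8 bond order of 2.00, and the aldehyde's own bond shows a C10-O9 bond order of 1.64.

Charge flow across the pair is the next item. Partner B has given up 0.12 e of charge at the transition state, and partner A has taken up 0.12 e of charge at the transition state. At the oxygen end of one contact the path offers a charge of -0.50 e on O6 at the reactant end of the path and a charge of -0.48 e on O6 at the transition state. Its carbon end has a charge of 0.28 e on C10 at the reactant end of the path and a charge of 0.31 e on C10 at the transition state. The other contact has, at its carbon end, a charge of 0.51 e on C8 at the reactant end of the path and a charge of 0.48 e on C8 at the transition state. Its oxygen end has a charge of -0.39 e on O9 at the reactant end of the path and a charge of -0.36 e on O9 at the transition state.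

Then the frontier orbitals of the two partners. Partner A offers the HOMO of partner A at -6.7 eV at B3LYP-D3(BJ)/def2-SVP and the LUMO of partner A at -1.9 eV at B3LYP-D3(BJ)/def2-SVP. Partner B offers the HOMO of partner B at -7.5 eV at B3LYP-D3(BJ)/def2-SVP and the LUMO of partner B at -1.3 eV at B3LYP-D3(BJ)/def2-SVP. The gap from the HOMO of partner A to the LUMO of partner B at B3LYP-D3(BJ)/def2-SVP, 5.4 eV, and the gap from the HOMO of partner B to the LUMO of partner A at B3LYP-D3(BJ)/def2-SVP, 5.6 eV, are about the same.

Now the energy side. The level is M06-2X/def2-TZVP//B3LYP-D3(BJ)/def2-SVP in the gas phase and the energies are given in electronic energy, unless something else is named; a barrier is counted from the complex of the two partners. Between the two ends of the path stands a reaction energy of -17.2 kcal/mol in electronic energy between the minima at the two ends of the path at M06-2X/def2-TZVP//B3LYP-D3(BJ)/def2-SVP in the gas phase. Two continuum treatments belong here as well. Going from the gas phase to the SMD (solvation model based on density) continuum model of toluene at B3LYP-D3(BJ)/def2-SVP, in electronic energy, raises the barrier, counted from the separated molecules, by 2.0 kcal/mol. Going from the gas phase to the SMD (solvation model based on density) continuum model of acetonitrile at B3LYP-D3(BJ)/def2-SVP, in electronic energy, raises the barrier, counted from the separated molecules, by 3.2 kcal/mol. Last comes the climb itself, across the functionals. On the geometries optimised at B3LYP-D3(BJ)/def2-SVP, the saddle point's and those of the minima on both sides, the barrier in electronic energy above the complex of the two partners in the gas phase comes to 6.5 kcal/mol at B3LYP-D3(BJ)/def2-SVP, 6.5 kcal/mol at PBE0-D3(BJ)/def2-TZVP, 12.0 kcal/mol at ωB97X-D/6-311+G(d,p), 9.1 kcal/mol at ωB97X-D/def2-SVP and 11.1 kcal/mol at M06-2X/def2-TZVP. The blind forecast of 13.0 kcal/mol for the barrier in electronic energy above the complex of the two partners at M06-2X/def2-TZVP//B3LYP-D3(BJ)/def2-SVP in the gas phase was 1.9 kcal/mol too high, which counts as a hit.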